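I look at the drawings. One reaction is `C/[CH:6]=[CH:1]/[CH2:3][O:8]/[CH:2]=[CH:5]/C1CC1>>C[C@H:6]([CH:1]=[CH2:3])[C@@H:5](C1CC1)[CH:2]=[O:8]`. The other is `C/[CH:6]=[CH:1]/[CH2:3][O:8]/[CH:2]=[CH:5]/c1ccc(F)cc1>>C[C@@H:6]([CH:1]=[CH2:3])[C@H:5](c1ccc(F)cc1)[CH:2]=[O:8]`. C5 is the vinyl end of the ether. It carries a cyclopropyl group in one reaction and a 4-fluorophenyl group in the other. That is the one change. C6 ends the other double bond and carries a methyl group in both. C2 sits between C5 and O8. O8 joins C2 to C3. C3 is a methylene end tied to C1. So I have a chain of six atoms: C5, C2, O8, C3, C1, C6. The new bond is C5-C6. O8-C3 breaks. C2-O8 rises to a double bond. C3-C1 rises to a double bond. C5-C2 drops to a single bond. C1-C6 drops to a single bond. The varied group stands directly on an atom that gains a bond. The path here runs through a boat-shaped ring of six reacting atoms.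

What would the structures alone lead one to expect? The forecaster pictured a transition state with some polar and some diradical character. It reasoned that negative character would gather on the oxygen-vinyl fragment, C5 included. It reasoned that the 4-fluorophenyl ring could spread that charge and the radical character over its pi system. The para fluorine should help by induction. To the forecaster a cyclopropyl group would help with radical and cationic character but be poor with negative charge. The forecaster reasoned that the aryl ring would also conjugate with the double bond in the reactant, and that part of this conjugation would survive into the transition state. The forecaster concluded that the 4-fluorophenyl member would have the lower barrier; it guessed the size of the gap as well.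

The level is ωB97M-V/def2-TZVP//B3LYP-D3(BJ)/def2-SVP in the gas phase, the energies are given in electronic energy and a barrier is counted from the reactant at its lowest located minimum, unless something else is named. On the order of the two members: the blind forecast that the 4-fluorophenyl member would have the lower barrier holds: the barrier in electronic energy above the reactant at its lowest located minimum at ωB97M-V/def2-TZVP//B3LYP-D3(BJ)/def2-SVP in the gas phase for the cyclopropyl member, 35.6 kcal/mol, is higher than that for the 4-fluorophenyl member, 33.9 kcal/mol. As for the size of the gap, the blind forecast of 1.5 kcal/mol for the gap by which the 4-fluorophenyl member would lie below the other, both barriers taken in electronic energy above the reactant at its lowest located minimum at ωB97M-V/def2-TZVP//B3LYP-D3(BJ)/def2-SVP in the gas phase, came out 0.2 kcal/mol too small, which counts as a hit. For the swap on C5, the barrier in electronic energy above the reactant at its lowest located minimum at ωB97M-V/def2-TZVP//B3LYP-D3(BJ)/def2-SVP in the gas phase of the 4-fluorophenyl member lies 1.7 kcal/mol below that of the cyclopropyl member.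

Now I go to the transition states. By bond order is meant the Wiberg bond order in the IAO basis, at B3LYP-D3(BJ)/def2-SVP. I take C5-C6 now, the bond at the varied atom, and set it beside O8-C3. At the transition state of the cyclopropyl member, C5-C6 is less advanced than O8-C3. Then the other member: at the transition state of the 4-fluorophenyl member, O8-C3 is further along than C5-C6. Next I set the two members side by side, bond by bond. The two members are about the same in the mean share of their change in bond order that the two forming and breaking bonds have made, the share of its change in bond order that C5-C6 has made and the share of its change in bond order that O8-C3 has made, all at the transition state. How evenly do the two bonds change? The calculation has a synchronicity of 0.58 at the transition state of the cyclopropyl member and a synchronicity of 0.53 at the transition state of the 4-fluorophenyl member. Where on the path do these saddle points stand? The transition state is central in both members.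

Now the end of the step. The reaction energy in electronic energy between the reactant and the product, each at its lowest located minimum at ωB97M-V/def2-TZVP//B3LYP-D3(BJ)/def2-SVP in the gas phase for the cyclopropyl member, -15.7 kcal/mol, is lower than that for the 4-fluorophenyl member, -14.4 kcal/mol. I go back to the barriers once more. The barrier in electronic energy above the reactant at its lowest located minimum at B3LYP-D3(BJ)/def2-SVP in the gas phase for the cyclopropyl member, 28.6 kcal/mol, is higher than that for the 4-fluorophenyl member, 26.7 kcal/mol.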